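What can be read off the drawing before any number is asked for? The reactant `O=C1C[N:6]([CH3:3])[CH2:1]1` is a four-membered ring holding a nitrogen and, across from it, a carbonyl carbon. N6 carries a methyl group, whose carbon is C3. C1 is a ring carbon bonded to N6 on one side and to the carbonyl carbon on the other. Both reacting carbons are thus attached to the same nitrogen, and each gives up one hydrogen. C3-H3 breaks, C1-H1 breaks, and H3-H1 forms, so that `[H][H]` leaves. What stays is `[O-]C1=[CH:1][N+:6](=[CH2:3])C1`, drawn with a positive nitrogen and a negative oxygen; in the drawing C3-N6 rises to a double bond, as does the bond from C1 to the carbonyl carbon, and the carbon-oxygen bond drops to a single bond. The reacting atoms H3, C3, N6, C1 and H1 close a ring of five atoms at the transition state.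

What would one expect from this alone? The forecaster reasoned that H1 should leave as the proton-like hydrogen, since the carbonyl group could take up the negative charge left at C1. It reasoned that H3 should leave as the hydride-like hydrogen, pushed out by the lone pair of the nitrogen. The forecaster argued that two strong bonds to hydrogen would be given up for one new bond and a charge-separated product, so the barrier should be very costly. From a strongly uphill reaction it expected a late transition state, with the carbon-hydrogen bonds largely broken and the new bond only partly made. It therefore expected C3-H3 to change before H3-H1. The forecaster thought that no stable species could lie in between, so the path should run in one stage.

Before any of this can be tested, two conventions have to be fixed. For the energies, energies are given in electronic energy at B3LYP-D3(BJ)/def2-SVP in the gas phase, unless something else is named, and a barrier is counted from the minimum at the reactant end of the path. For the bonds, by bond order is meant the Wiberg bond order in the IAO basis, by charge the IAO charge.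

Where on the path is the top, and how do the three bonds to hydrogen stand there? The calculation gives this point: 41% into the stretch of the path in which the bonds change, the electronic energy at B3LYP-D3(BJ)/def2-SVP in the gas phase stands at 59.3 kcal/mol above the minimum at the reactant end of the path; H3-H1 is 0.96 Å long (bond order 0.55), C3-H3 is 1.62 Å long (0.37), C1-H1 is 1.66 Å long (0.34). How high is the climb, then? The calculation gives a barrier of 59.3 kcal/mol in electronic energy above the minimum at the reactant end of the path at B3LYP-D3(BJ)/def2-SVP in the gas phase. Does a second functional on the same geometry give another value? It gives a barrier of 67.1 kcal/mol in electronic energy above the minimum at the reactant end of the path at ωB97M-V/def2-TZVP//B3LYP-D3(BJ)/def2-SVP in the gas phase. On the height, the blind forecast of 95.0 kcal/mol for the barrier in electronic energy above the minimum at the reactant end of the path at B3LYP-D3(BJ)/def2-SVP in the gas phase came out 35.7 kcal/mol too high.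

The next thing to know is whether one of the bonds runs away from the others. On the sequence, the blind forecast that C3-H3 would change before H3-H1 along the path does not hold: along the path C3-H3 and H3-H1 change together. For the other breaking bond, along the path C1-H1 and H3-H1 change together. On the place of the saddle point, the blind forecast that the transition state would be late holds: judged by how far the bond changes have come, the transition state is late.

What is left to look at beyond the top? The two hydrogens should by now be asked whether they still belong to their carbons, and the energy whether it has found a resting place on the way. Toward the product end, 76% into the stretch of the path in which the bonds change, the electronic energy at B3LYP-D3(BJ)/def2-SVP in the gas phase stands at 50.6 kcal/mol above the minimum at the reactant end of the path; H3-H1 is 0.80 Å long (bond order 0.87), C3-H3 is 2.00 Å long (0.10), C1-H1 is 2.01 Å long (0.10). On the number of stages, the blind forecast that the path would run in one stage holds: along the path the bonds change in one stage.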